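Let us look at what sits on the reacting atoms in `O=S(=O)(c1ccccc1)[CH:9]=[N+:7]=[N-:3].FC(F)(F)[C:4]#[CH:2]>>O=S(=O)(c1ccccc1)[C@H:9]1[N:7]=[N:3][CH:2]=[C:4]1C(F)(F)F`. C9 carries a hydrogen and the phenylsulfonyl group, and N7 links it to the end nitrogen N3. C4 carries the trifluoromethyl group, and C2 carries a hydrogen. We see two bonds form, C9-C4 and N3-C2, and C9-N7 drops to a single bond while C2-C4 drops from a triple to a double bond. C9 and C4 are neighbours in the product, so the two large substituents end up on adjacent ring atoms.

As drawn, from left to right, this step is a 1,3-dipolar cycloaddition of a diazo compound to an alkyne.

Suppose we had only these drawings. The forecaster reasoned that the phenylsulfonyl group would make C9 less nucleophilic. It reasoned that the trifluoromethyl group would likewise draw electrons from the alkyne. The forecaster judged this pairing of two electron-poor partners to be mismatched. The forecaster thought the two groups on neighbouring ring atoms would push the barrier up further. The forecaster expected the exchange of two pi bonds for two sigma bonds to run downhill, and it thought the sulfonyl group and a loss of alkyne conjugation would temper the gain slightly, but it was mistaken about the alkyne, which is not conjugated to begin with.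

Now we turn to the calculation, and we fix our convention: energies are given in electronic energy at ωB97M-V/def2-TZVP//B3LYP-D3(BJ)/def2-SVP in the gas phase, unless something else is named, and a barrier is counted from the separated molecules. We begin with the bare electronic energy, where the calculation gives a barrier in electronic energy above the separated molecules at ωB97M-V/def2-TZVP//B3LYP-D3(BJ)/def2-SVP in the gas phase that comes to 15.7 kcal/mol. On the height of this climb, the blind forecast of 19.0 kcal/mol for the barrier in electronic energy above the separated molecules at ωB97M-V/def2-TZVP//B3LYP-D3(BJ)/def2-SVP in the gas phase came out 3.3 kcal/mol too high.

With zero-point energy we reach a barrier in electronic energy with zero-point energy above the separated molecules at ωB97M-V/def2-TZVP//B3LYP-D3(BJ)/def2-SVP in the gas phase that comes to 16.5 kcal/mol. The enthalpy of activation is the heat taken up at constant pressure in going from the reactants to the saddle point, with the vibrational, rotational and translational energy of both ends included. Enthalpy gives a barrier in enthalpy above the separated molecules at ωB97M-V/def2-TZVP//B3LYP-D3(BJ)/def2-SVP in the gas phase that comes to 16.1 kcal/mol. For free energy we write a barrier in free energy (harmonic, 1 atm) above the separated molecules at ωB97M-V/def2-TZVP//B3LYP-D3(BJ)/def2-SVP in the gas phase that comes to 29.6 kcal/mol. Treating the low modes after Grimme, we get a barrier in free energy (low modes after Grimme, 1 atm) above the separated molecules at ωB97M-V/def2-TZVP//B3LYP-D3(BJ)/def2-SVP in the gas phase that comes to 30.4 kcal/mol. Changing the standard state brings us to a barrier in free energy (harmonic, 1 M) above the separated molecules at ωB97M-V/def2-TZVP//B3LYP-D3(BJ)/def2-SVP in the gas phase that comes to 27.7 kcal/mol. The Grimme treatment at that standard state gives a barrier in free energy (low modes after Grimme, 1 M) above the separated molecules at ωB97M-V/def2-TZVP//B3LYP-D3(BJ)/def2-SVP in the gas phase that comes to 28.5 kcal/mol.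

Now we ask where the count starts. The two partners can also meet in a complex, and we can count from there. From that complex, the calculation has a barrier in electronic energy above the complex of the two partners at ωB97M-V/def2-TZVP//B3LYP-D3(BJ)/def2-SVP in the gas phase that comes to 20.6 kcal/mol. In free energy, the same zero carries a barrier in free energy (harmonic, 1 M) above the complex of the two partners at ωB97M-V/def2-TZVP//B3LYP-D3(BJ)/def2-SVP in the gas phase that comes to 24.6 kcal/mol. We still want the distance between our two zeros. Counted from the complex of the two partners the barrier in electronic energy at B3LYP-D3(BJ)/def2-SVP in the gas phase is 7.7 kcal/mol higher than counted from the separated molecules. Keep basis-set superposition in mind: with a double-zeta basis, partners that sit close use each other's basis functions, so the complex and the saddle point both come out a few kcal/mol too low relative to the separated molecules.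

That leaves the place where the step leads. The path ends with a reaction energy of -49.5 kcal/mol in electronic energy between the minima at the two ends of the path at ωB97M-V/def2-TZVP//B3LYP-D3(BJ)/def2-SVP in the gas phase. The same two minima have a reaction energy of -48.9 kcal/mol in electronic energy between the minima at the two ends of the path at B3LYP-D3(BJ)/def2-SVP in the gas phase. The two sides stand at a reaction energy of -56.9 kcal/mol in electronic energy between the separate, relaxed molecules of the two sides at ωB97M-V/def2-TZVP//B3LYP-D3(BJ)/def2-SVP in the gas phase. The blind forecast of -42.0 kcal/mol for the reaction energy in electronic energy between the separate, relaxed molecules of the two sides at ωB97M-V/def2-TZVP//B3LYP-D3(BJ)/def2-SVP in the gas phase came out 14.9 kcal/mol too high.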